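The question asks how high the barrier of the reaction `C=C/[CH:9]=[CH:1]\[CH:6]=[CH:5]/[CH2:2]C(F)(F)F>>C=C[CH2:9]/[CH:1]=[CH:6]\[CH:5]=[CH:2]\C(F)(F)F` is, and what margin to keep on a further reaction of its class. As drawn, C2 is a methylene carbon: it bears H2, a second hydrogen and the trifluoromethyl group, and a single bond joins it to C5. At the other end of the reacting stretch, C9 bears one hydrogen and a vinyl group, and a double bond joins it to C1. As drawn, from left to right, this step is a [1,5]-sigmatropic hydrogen shift.

The reactant is an open chain of eight carbons, a triene in which double and single bonds alternate from the vinyl group as far as C5. Its three double bonds are the one in the vinyl group, C1-C9 and C5-C6, and the last two are drawn cis. Between the two reacting ends stand C1, C6 and C5, each with one hydrogen. Neither structure carries a formal charge, and the two are isomers.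

Six bonds change: one forms, one breaks, and four change their order. H2-C2 breaks and H2-C9 forms. Along the carbon chain, C2-C5 rises to a double bond, C5-C6 drops to a single bond, C6-C1 rises to a double bond, and C1-C9 drops to a single bond. The trifluoromethyl group and the vinyl group stay as they are drawn, each on its own carbon.

The product `C=C[CH2:9]/[CH:1]=[CH:6]\[CH:5]=[CH:2]\C(F)(F)F` has a new diene running from C1 to C2, with C6-C1 drawn cis and C2-C5 drawn trans. The former H2 now sits on C9, a methylene carbon that separates this diene from the vinyl group, and C2 now bears a single hydrogen beside the trifluoromethyl group.

Counted from the reactant at its lowest located minimum; in this class one molecule passes through the saddle point; all at B3LYP-D3(BJ)/def2-SVP, geometries and harmonic frequencies too, as an ideal gas at 298.15 K and 1 atm. From electronic to Gibbs free energy a barrier adds three changes: zero-point energy, thermal enthalpy, and entropy times minus the temperature. In electronic energy 40.3 kcal/mol, in free energy 38.2 kcal/mol: this reaction's correction comes to -2.1 kcal/mol. Over 610 counted reactions of the class: a median of -1.9 kcal/mol, -2.9 kcal/mol to -1.1 kcal/mol for four in five; here it lies inside that range. A margin of 1.0 kcal/mol around the electronic barrier less 1.9 kcal/mol took in at least four in five of these reactions: keep it for a further reaction. What the median correction gives here, 38.4 kcal/mol, misses the computed 38.2 kcal/mol by 0.2 kcal/mol: inside the margin.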